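A: The step as drawn is `CO[C@@]1(C)C[C@@H:1]2[N:4]=[N:6][C@@:3]1(C)[N:5]=[N:9]2>>CO[C@@]1(C)C[CH:1]=[N:4][N:6]=[C:3]1C.[N:9]#[N:5]`. C3 carries a methyl group and is joined to a quaternary carbon that holds the methoxy group and a second methyl group. C1 carries a hydrogen and is joined to the methylene group, which links it to that same quaternary carbon.

B: And the nitrogens?

A: Two nitrogen pairs, N4 with N6 and N5 with N9, each bridge C1 and C3. The two-carbon chain is the third bridge.

B: Which bonds have to change?

A: C3-N5 and N9-C1 break, and N5 and N9 leave as a free molecule, with N5-N9 rising to a triple bond. In the ring that stays, C3-N6 rises to a double bond, C1-N4 rises to a double bond, and N4-N6 drops to a single bond.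

A: The step drawn here, read from left to right, is a retro-Diels-Alder loss of dinitrogen from the bicyclic adduct of an azine and an alkene.

B: Where does the geometry come from?

A: The saddle point and the minima on both sides were optimised at B3LYP-D3(BJ)/def2-SVP in gas phase. Every other level here is a single point on those structures.

B: Two things are open, then. How high is the saddle point above the reactant, and how far does that number differ from level to level?

A: What follows is electronic energy at B3LYP-D3(BJ)/def2-SVP in the gas phase wherever nothing else is named, with each barrier counted from the reactant at its lowest located minimum.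

B: Take the shifts before the barriers. What does B3LYP-D3(BJ)/6-31G(d) do?

A: In the calculation, set against B3LYP-D3(BJ)/def2-SVP, B3LYP-D3(BJ)/6-31G(d)//B3LYP-D3(BJ)/def2-SVP moves the barrier, counted from the reactant at its lowest located minimum, by 0.1 kcal/mol, which counts as about the same, both in electronic energy in the gas phase.

B: And M06-2X/def2-TZVP?

A: By the single point, set against B3LYP-D3(BJ)/def2-SVP, M06-2X/def2-TZVP//B3LYP-D3(BJ)/def2-SVP moves the barrier, counted from the reactant at its lowest located minimum, by 0.8 kcal/mol, which counts as about the same, both in electronic energy in the gas phase.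

B: What about PBE0-D3(BJ)/def2-TZVP?

A: As computed, set against B3LYP-D3(BJ)/def2-SVP, PBE0-D3(BJ)/def2-TZVP//B3LYP-D3(BJ)/def2-SVP raises the barrier, counted from the reactant at its lowest located minimum, by 2.0 kcal/mol, both in electronic energy in the gas phase.

B: What does ωB97M-V/def2-TZVP do?

A: From that single point, set against B3LYP-D3(BJ)/def2-SVP, ωB97M-V/def2-TZVP//B3LYP-D3(BJ)/def2-SVP raises the barrier, counted from the reactant at its lowest located minimum, by 1.9 kcal/mol, both in electronic energy in the gas phase.

B: And ωB97X-D/def2-TZVP?

A: The computed answer is that set against B3LYP-D3(BJ)/def2-SVP, ωB97X-D/def2-TZVP//B3LYP-D3(BJ)/def2-SVP raises the barrier, counted from the reactant at its lowest located minimum, by 2.4 kcal/mol, both in electronic energy in the gas phase.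

B: Now the barriers themselves, in that order.

A: The calculation has it that, keeping the structures of the saddle point and of the minima on both sides as B3LYP-D3(BJ)/def2-SVP gave them, the barrier in electronic energy above the reactant at its lowest located minimum in the gas phase is 9.9 kcal/mol at B3LYP-D3(BJ)/def2-SVP, 9.9 kcal/mol at B3LYP-D3(BJ)/6-31G(d), 10.7 kcal/mol at M06-2X/def2-TZVP, 11.9 kcal/mol at PBE0-D3(BJ)/def2-TZVP, 11.8 kcal/mol at ωB97M-V/def2-TZVP and 12.3 kcal/mol at ωB97X-D/def2-TZVP.

B: What about the two sides of the step, with the reactant on one and the two separate product molecules on the other?

A: The computed step has a reaction energy in electronic energy between the separate, relaxed molecules of the two sides at B3LYP-D3(BJ)/def2-SVP in the gas phase that comes to -32.1 kcal/mol. Next comes a reaction energy in electronic energy between the separate, relaxed molecules of the two sides at B3LYP-D3(BJ)/6-31G(d)//B3LYP-D3(BJ)/def2-SVP in the gas phase that comes to -30.1 kcal/mol.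

B: And the next two, in the same order?

A: There the single points give a reaction energy in electronic energy between the separate, relaxed molecules of the two sides at M06-2X/def2-TZVP//B3LYP-D3(BJ)/def2-SVP in the gas phase that comes to -38.0 kcal/mol. Then comes a reaction energy in electronic energy between the separate, relaxed molecules of the two sides at PBE0-D3(BJ)/def2-TZVP//B3LYP-D3(BJ)/def2-SVP in the gas phase that comes to -27.8 kcal/mol.

B: And the remaining two?

A: The list goes on with a reaction energy in electronic energy between the separate, relaxed molecules of the two sides at ωB97M-V/def2-TZVP//B3LYP-D3(BJ)/def2-SVP in the gas phase that comes to -36.1 kcal/mol. Last stands a reaction energy in electronic energy between the separate, relaxed molecules of the two sides at ωB97X-D/def2-TZVP//B3LYP-D3(BJ)/def2-SVP in the gas phase that comes to -36.4 kcal/mol.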